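`FC(F)(F)/[N:1]=[CH:4]/[C:7]1=[C:9]([CH3:2])CCCC1>>FC(F)(F)[NH:1]/[CH:4]=[C:7]1/CCCC[C:9]1=[CH2:2]`

`c1cc(/[N:1]=[CH:4]/[C:7]2=[C:9]([CH3:2])CCCC2)co1>>c1cc([NH:1]/[CH:4]=[C:7]2/CCCC[C:9]2=[CH2:2])co1`

The two reactions drawn here belong to one class: read from left to right, each is a [1,5] sigmatropic shift of hydrogen from a methyl group, cis to the imine carbon and facing the lone pair of nitrogen, to the nitrogen of a 1-azadiene, giving a dienamine.

What stays the same in both reactions is the skeleton: a six-membered carbon ring with one double bond in it, a methyl group on one alkene carbon and an imine on the other. The labels run the same way in both. Imine carbon C4 is joined to ring carbon C7, C7 is double-bonded to ring carbon C9, and C9 carries the methyl carbon C2, which holds H2. The imine nitrogen is N1. In both reactions H2-N1 forms and H2-C2 breaks. Along the chain between them, C4-N1 drops to a single bond, C7-C4 rises to a double bond, C9-C7 drops to a single bond and C2-C9 rises to a double bond. The one group that is changed stands on N1: the trifluoromethyl member has a trifluoromethyl group there, bonded through its carbon, and the 3-furyl member has a 3-furyl group, bonded through a ring carbon of the furan. N1 gains H2, so the changed group sits directly on an atom that gains a bond. Each product is a neutral molecule in which N1 carries the former H2, its group and C4, and the ring bears two exocyclic double bonds, at C7 and at C9.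

The zero of both barriers is the reactant at its lowest located minimum; both kinds of energy rest on the geometries computed at B3LYP-D3(BJ)/def2-SVP, and the harmonic frequencies are computed there too; all barriers here come from one level, B3LYP-D3(BJ)/def2-SVP, in the gas phase; gaps of 1.0 kcal/mol or less are left uncalled; a free energy here means 298.15 K and an ideal gas at 1 atm for every molecule.

In electronic energy, the trifluoromethyl member has a barrier of 26.8 kcal/mol and the 3-furyl member one of 27.7 kcal/mol; the gap, 0.9 kcal/mol, is too close to call.

In free energy the barrier is 24.2 kcal/mol for the trifluoromethyl member and 26.3 kcal/mol for the 3-furyl member; the gap is 2.1 kcal/mol, and the lower barrier is the trifluoromethyl member's.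

The barriers move by -2.6 kcal/mol for the trifluoromethyl member and by -1.4 kcal/mol for the 3-furyl member between electronic energy and free energy; the gap between the two, counted as the 3-furyl member's barrier less the trifluoromethyl member's, changes from +0.9 kcal/mol to +2.1 kcal/mol, by 1.2 kcal/mol.

For the 163 pairs counted in this class, which 135 reactions make up, the sizes of the moves have these medians: 1.9 kcal/mol for a barrier, 0.3 kcal/mol for a gap; for eight of ten gaps the move is 0.7 kcal/mol or less; 91 of the pairs have a gap that is called in electronic energy: in free energy the order is kept in 83 of these, turned round in none and too close to call in 8; this pair is one of those counted.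

Should a further pair of this class come up, the estimate of the gap in free energy is the gap in electronic energy, to within 0.7 kcal/mol in eight cases of ten; against a gap's 0.3 kcal/mol, a barrier's own median move is 1.9 kcal/mol: twice as much or more; these numbers are on the change of the kind of energy alone, not on how true the harmonic treatment is.

Worked on this pair: a move of 1.2 kcal/mol, beyond the allowance of 0.7 kcal/mol; the order of the two is too close to call in electronic energy and called in free energy, with the trifluoromethyl member the lower.

How often such an estimate holds was counted on some computed cases of the class; for further cases it may hold less often.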